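`CC(=O)/[CH:8]=[N+:2](/C)[O-:5].CNC(=O)[CH:6]=[CH2:3]`

Two bonds have to be made in this step, C8-C6 and O5-C3, and the reaction as drawn reads `CC(=O)/[CH:8]=[N+:2](/C)[O-:5].CNC(=O)[CH:6]=[CH2:3]>>CNC(=O)[C@H:6]1[C@H:8](C(C)=O)[N:2](C)[O:5][CH2:3]1`. The step drawn here, read from left to right, is a 1,3-dipolar cycloaddition of a nitrone to an alkene. In the same step, C8-N2 drops to a single bond, and C6-C3 drops to a single bond.

The partners can be read atom by atom. In the nitrone, C8 carries an acetyl group and one hydrogen and is double-bonded to N2. N2 carries a formal positive charge, a methyl group and O5, and O5 carries a formal negative charge. In the alkene, C6 carries the methylcarbamoyl group and one hydrogen, and C3 is the methylene end. The new bond C8-C6 thus joins two carbons that each bear a carbonyl-containing group, whereas the new bond O5-C3 ties the terminal oxygen of the nitrone to the methylene end. The ring drawn in the product holds five atoms, in the sequence C8, N2, O5, C3, C6, and both N2 and O5 are drawn there without formal charges. C6 and C8 are neighbouring stereocentres in that ring. The transition state found in the calculation is endo, with the methylcarbamoyl group as the reference group, and in it the reacting atoms form a ring of five atoms.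

As a convention for all that comes, unless the sentence names something else, read every energy as electronic energy at B3LYP-D3(BJ)/def2-SVP in the gas phase and every barrier as measured from the complex of the two partners. Likewise, bond orders are Wiberg bond orders in the IAO basis. The path runs in one stage.

Attention belongs on the atom pairs C8, C6 and O5, C3; once 4% of the stretch of the path in which the bonds change lies behind, the electronic energy at B3LYP-D3(BJ)/def2-SVP in the gas phase has come to 4.9 kcal/mol above the complex of the two partners; C8-C6 measures 2.76 Å (bond order 0.04), O5-C3 measures 2.46 Å (0.08).

How high is the barrier? The calculation finds a 15.7 kcal/mol barrier in electronic energy above the complex of the two partners at B3LYP-D3(BJ)/def2-SVP in the gas phase. Beside it stands a 16.6 kcal/mol barrier in electronic energy above the complex of the two partners at ωB97M-V/def2-TZVP//B3LYP-D3(BJ)/def2-SVP in the gas phase.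

Where does the transition state lie? The transition state lies at 54% of the stretch of the path in which the bonds change.

How far have the bond changes come at that point? Judged by how far the bond changes have come at the transition state, 44% on average (under 40% early, over 60% late), the transition state is central; the per cent of the stretch says where it lies on the way, which is another measure.

Then C8-C6 and O5-C3 are the bonds to read again: once 99% of the stretch of the path in which the bonds change lies behind, the electronic energy at B3LYP-D3(BJ)/def2-SVP in the gas phase has come to 9.2 kcal/mol below the complex of the two partners; C8-C6 measures 1.67 Å (bond order 0.87), O5-C3 measures 1.47 Å (0.92).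

At 99% of that stretch the path is not yet at its end: the energy there lies 7.7 kcal/mol above the minimum at the product end of the path. The calculation gives a reaction energy of -16.9 kcal/mol in electronic energy between the minima at the two ends of the path at B3LYP-D3(BJ)/def2-SVP in the gas phase.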